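`CO[C:7](=[CH2:4])[CH-:9][N+:3](C)=[CH2:5]`

A methoxy group on C7 and a methyl group on N3: those are the two substituents you meet in this step, `CO[C:7](=[CH2:4])[CH-:9][N+:3](C)=[CH2:5]>>CO[C:7]1=[CH:9][N:3](C)[CH2:5][CH2:4]1`. The step drawn here, read from left to right, is a 1,5-electrocyclisation of a C-vinyl azomethine ylide.

What does the reactant look like as drawn? Read it along its open chain of five heavy atoms. C4 is a methylene end, doubly bonded to C7. C7 carries the methoxy group through its oxygen and has a single bond to C9. C9 bears one hydrogen and the formal negative charge. Next along the chain comes N3, which has the formal positive charge, its methyl group and a double bond to C5, the other methylene end. So the two ends of the chain are C4 and C5, each with two hydrogens and no further group.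

Which bonds change? C5-C4 forms and joins the two methylene ends. C7-C4 drops to a single bond. N3-C5 drops to a single bond. C9-C7 rises to a double bond. Count them and you find one bond that forms, none that breaks, and three changes of order.

What is new in the product? It has a five-membered ring of four carbons and one nitrogen, and it carries no formal charges. N3 now bears three single bonds to carbon. Do any hydrogens move? None does: C4 and C5 each bear two hydrogens in the ring, and C9 bears one. The methoxy group stays on C7, and the methyl group stays on N3.

Geometries from B3LYP-D3(BJ)/def2-SVP; on them electronic energies in the gas phase, barriers from the reactant at its lowest located minimum. At B3LYP-D3(BJ)/def2-SVP this step's barrier is 13.2 kcal/mol, at B3LYP-D3(BJ)/def2-TZVP 13.4 kcal/mol: a move by +0.2 kcal/mol. The class's own record, 93 steps computed alike: a median move of +0.5 kcal/mol, eight of ten from +0.3 kcal/mol to +1.0 kcal/mol: this step lies under the lower end of that span. Between B3LYP-D3(BJ)/def2-SVP and B3LYP-D3(BJ)/def2-TZVP the class's median move is small, +0.5 kcal/mol: on a next step of this class computed alike it is the allowance that counts: 0.5 kcal/mol around the barrier at B3LYP-D3(BJ)/def2-SVP with the median added, as in eight of ten or more of these steps. For this step too the sum came within the allowance: 13.7 kcal/mol, 0.3 kcal/mol from its barrier at B3LYP-D3(BJ)/def2-TZVP; that allowance is the span's longer side: a step can lie beyond the nearer end of the span and within the allowance; without the median added the miss is 0.2 kcal/mol; this step is itself among the 93 steps counted.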